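Student: In this rearrangement, what separates the boat path from the chair path?

Tutor: Start from the drawing, `CO[C:6](=[CH2:8])[O:1][CH2:3]/[CH:5]=[CH:2]/c1ccccc1Cl>>CO[C:6]([CH2:8][C@H:2](c1ccccc1Cl)[CH:5]=[CH2:3])=[O:1]`. C6 carries a methoxy group, O1 and, through a double bond, the methylene end C8. O1 links C6 to C3, a methylene carbon, and C3 is joined to C5. C5 is bonded through a double bond to C2, and C2 carries a chlorophenyl ring, with the chlorine on the ring carbon beside the point of attachment.

Reading across the arrow, C8-C2 forms and O1-C3 breaks. In the same step, C6-O1 rises to a double bond, C3-C5 rises to a double bond, C8-C6 drops to a single bond and C5-C2 drops to a single bond. The product is `[CH2:3]=[CH:5][C@H:2]([CH2:8][C:6](=[O:1])OC)c1ccccc1Cl`: C2 now holds the chlorophenyl ring, C5 and C8, and C6 belongs to an ester group.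

Both paths make and break these same bonds. They differ by name. The reacting atoms O1, C3, C5, C2, C8 and C6 form a ring of six atoms, and at the saddle point of the boat path they lie roughly as in the boat form of cyclohexane, while at that of the chair path they lie roughly as in its chair form.

That leaves several open questions. How high is each barrier, and which path has the lower one? How far has each of the two bonds come at each transition state? Do the reaction energies differ?

Take the barriers. Both paths start from the same reactant, `C=C(OC)OC/C=C/c1ccccc1Cl`. For the energies that come next, unless something else is named, barriers are counted from the reactant at its lowest located minimum and given in electronic energy, in the gas phase, at ωB97M-V/def2-TZVP//B3LYP-D3(BJ)/def2-SVP. In the calculation, going from the boat path to the chair path lowers the barrier in electronic energy above the reactant at its lowest located minimum at ωB97M-V/def2-TZVP//B3LYP-D3(BJ)/def2-SVP in the gas phase by 1.3 kcal/mol, from 24.5 kcal/mol to 23.2 kcal/mol. On this gap, the chair path is favoured over the boat path, of the paths computed.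

Now turn to the two saddle points themselves. For what comes next, bond orders are Wiberg bond orders in the IAO basis and charges are IAO charges, at B3LYP-D3(BJ)/def2-SVP. Where on the path do they stand? The transition state is early in both paths.

Which bond has come further on the boat path? At the boat transition state, C8-C2 is less advanced than O1-C3, and that structure shows a synchronicity of 0.58 at the boat transition state. And on the chair path? At the chair transition state, C8-C2 is less advanced than O1-C3, and that structure shows a synchronicity of 0.63 at the chair transition state.

What about the share of bond change and the charges on the ring atoms? The two paths are about the same in the mean share of their change in bond order that the two forming and breaking bonds have made, the charge on C8, the charge on O1, the charge on C3 and the charge on C2, all at the transition state.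

Each path ends in the product, and the reaction energies answer the last of our questions. The reaction energy in electronic energy between the reactant and the product, each at its lowest located minimum at ωB97M-V/def2-TZVP//B3LYP-D3(BJ)/def2-SVP in the gas phase on the boat path, -34.4 kcal/mol, and that on the chair path, -34.4 kcal/mol, are about the same.

And how far does the gap hang on the method? The barrier in electronic energy above the reactant at its lowest located minimum at B3LYP-D3(BJ)/def2-SVP in the gas phase on the chair path, 17.7 kcal/mol, is lower than that on the boat path, 19.0 kcal/mol.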